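At the reactant end of the path stands one molecule with one ring, `C[C:7]1=[C:3](CC(C)C)[CH2:6][C:5](=O)[O:1][CH2:8]1`. The ring has six members. C3 and C7 share its double bond; C3 carries an isobutyl group and C7 a methyl group. C8 is a methylene group bound to the ring oxygen O1. C6 is a methylene group bound to the carbonyl carbon C5, and C5 also bears O1, so the ester link lies inside the ring.

What has to be known before anything else is what the step does to these atoms. As drawn, it is `CC(C)C[C:3]1=[C:7](C)[CH2:8][O:1][C:5](=O)[CH2:6]1>>CC(C)C[C:3]([C:7](C)=[CH2:8])=[CH2:6].O=[C:5]=[O:1]`. As drawn, from left to right, this step is a retro-hetero-Diels-Alder loss of carbon dioxide from a 3,6-dihydro-2-pyranone to a diene.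

Now read the two sides against each other. C6-C5 breaks and C8-O1 breaks, which opens the ring in two places and releases C5 and O1 as carbon dioxide, with O1-C5 gaining double-bond character. In the other fragment, C6-C3 rises to a double bond, C7-C8 rises to a double bond, and C3-C7 drops to a single bond.

A drawn equation leaves open everything a sceptic has to ask. Does the path pass through an intermediate? How high is the barrier? Where on the path does the transition state lie? And do C8-O1 and C6-C5 break together, or one after the other?

No number can answer these until its terms are fixed. Energies are given in electronic energy at B3LYP-D3(BJ)/def2-SVP in the gas phase, unless something else is named, and a barrier is counted from the minimum at the reactant end of the path. Bond orders are Wiberg bond orders in the IAO basis.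

The things to watch are the two bonds that break. 25% into the stretch of the path in which the bonds change, the electronic energy at B3LYP-D3(BJ)/def2-SVP in the gas phase stands at 29.3 kcal/mol above the minimum at the reactant end of the path; C6-C5 is 1.57 Å long (bond order 0.89), C8-O1 is 1.91 Å long (0.65).

What has to be known next is where the saddle point stands on this stretch. The transition state lies at 51% of the stretch of the path in which the bonds change, and judged by how far the bond changes have come, the transition state is central.

The same two bonds need a second look at that place. 51% into the stretch of the path in which the bonds change, the electronic energy at B3LYP-D3(BJ)/def2-SVP in the gas phase stands at 38.8 kcal/mol above the minimum at the reactant end of the path; C6-C5 is 1.74 Å long (bond order 0.64), C8-O1 is 2.21 Å long (0.27).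

How high is this saddle point, and does the answer depend on the method? The climb comes out as a 38.8 kcal/mol barrier in electronic energy above the minimum at the reactant end of the path at B3LYP-D3(BJ)/def2-SVP in the gas phase, beside a 43.9 kcal/mol barrier in electronic energy above the minimum at the reactant end of the path at ωB97M-V/def2-TZVP//B3LYP-D3(BJ)/def2-SVP in the gas phase.

A barrier says nothing on what lies along the way, so the question of an intermediate still has to be settled. The path has a single stage.

That leaves the sequence of the two breaking bonds, and here a careful reader wants the evidence bond by bond. Along the path C8-O1 changes before C6-C5, and at the transition state, C8-O1 is further along than C6-C5. Each bond has its own place on the stretch. C8-O1 is half changed at 39% of the stretch of the path in which the bonds change, and C6-C5 is half changed at 62% of that stretch.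

One place remains to be inspected, on the far side of the saddle point, and the two breaking bonds are again what to look at there. 96% into the stretch of the path in which the bonds change, the electronic energy at B3LYP-D3(BJ)/def2-SVP in the gas phase stands at 19.2 kcal/mol above the minimum at the reactant end of the path; C6-C5 is 2.31 Å long (bond order 0.10), C8-O1 is 2.52 Å long (0.02). The point at 96% of that stretch is not the path's end: its energy stands 19.3 kcal/mol above the minimum at the product end of the path. The calculation gives a -0.1 kcal/mol reaction energy in electronic energy between the minima at the two ends of the path at B3LYP-D3(BJ)/def2-SVP in the gas phase.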